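In `[CH2:8]=[C:5]1CC[C:9]1=[CH2:7]` a four-membered ring carries two methylene ends: C7 is double-bonded to the ring carbon C9, and C8 to the adjacent ring carbon C5. In `[O:2]=[CH:4]C(F)F` the carbonyl carbon C4 bears a hydrogen and a difluoromethyl group, and its double bond runs to O2. The step as drawn is `C1C[C:9](=[CH2:7])[C:5]1=[CH2:8].FC(F)[CH:4]=[O:2]>>FC(F)[C@@H:4]1[CH2:8][C:5]2=[C:9](CC2)[CH2:7][O:2]1`. The step drawn here, read from left to right, is a hetero-Diels-Alder reaction of a diene with a heterodienophile. Two bonds must form, C8-C4 and C7-O2, and they close a six-membered ring that contains O2. C4-O2 drops to a single bond, as do C8-C5 and C9-C7, while C5-C9 rises to a double bond. The saddle point is the endo one, with the difluoromethyl group as the reference group, and its reacting atoms form a ring of six atoms.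

The forecaster reasoned that the four-membered ring would lock the diene in the reactive arrangement. An aldehyde carbonyl was thought to pair poorly with a plain hydrocarbon diene. The forecaster assumed that the difluoromethyl group would lower the empty orbital of the carbonyl. The forecaster expected the reaction to release energy because two pi bonds would become sigma bonds. It expected the new double bond inside the four-membered ring and the weaker exchange at the carbon-oxygen bond to temper that release.

For the energies that come next, the setting, unless another is named: electronic energy, ωB97M-V/def2-TZVP//B3LYP-D3(BJ)/def2-SVP, the gas phase, with a barrier measured from the separated molecules. The calculation gives an 18.6 kcal/mol barrier in electronic energy above the separated molecules at ωB97M-V/def2-TZVP//B3LYP-D3(BJ)/def2-SVP in the gas phase. The blind forecast of 24.0 kcal/mol for the barrier in electronic energy above the separated molecules at ωB97M-V/def2-TZVP//B3LYP-D3(BJ)/def2-SVP in the gas phase came out 5.4 kcal/mol too high.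

Zero-point energy enters next and yields a 20.9 kcal/mol barrier in electronic energy with zero-point energy above the separated molecules at ωB97M-V/def2-TZVP//B3LYP-D3(BJ)/def2-SVP in the gas phase. The enthalpy of activation is the enthalpy difference between the transition state and the starting point, which includes the vibrational and thermal terms as well as the pressure-volume term. For this quantity the step shows a 19.9 kcal/mol barrier in enthalpy above the separated molecules at ωB97M-V/def2-TZVP//B3LYP-D3(BJ)/def2-SVP in the gas phase. The thermal treatment then arrives at a 34.4 kcal/mol barrier in free energy (harmonic, 1 atm) above the separated molecules at ωB97M-V/def2-TZVP//B3LYP-D3(BJ)/def2-SVP in the gas phase. A separate handling of the soft vibrations leaves a 34.5 kcal/mol barrier in free energy (low modes after Grimme, 1 atm) above the separated molecules at ωB97M-V/def2-TZVP//B3LYP-D3(BJ)/def2-SVP in the gas phase. A change of standard state on top of that leads to a 32.6 kcal/mol barrier in free energy (low modes after Grimme, 1 M) above the separated molecules at ωB97M-V/def2-TZVP//B3LYP-D3(BJ)/def2-SVP in the gas phase.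

The count can also start at the minimum on the reactant end of the path. From there the step has a 24.2 kcal/mol barrier in electronic energy above the complex of the two partners at ωB97M-V/def2-TZVP//B3LYP-D3(BJ)/def2-SVP in the gas phase. The same zero carries a 27.4 kcal/mol barrier in free energy (low modes after Grimme, 1 atm) above the complex of the two partners at ωB97M-V/def2-TZVP//B3LYP-D3(BJ)/def2-SVP in the gas phase. Counted from the complex of the two partners the barrier in electronic energy at B3LYP-D3(BJ)/def2-SVP in the gas phase is 8.1 kcal/mol higher than counted from the separated molecules. Keep basis-set superposition in mind: with a double-zeta basis, partners that sit close use each other's basis functions, so the complex and the saddle point both come out a few kcal/mol too low relative to the separated molecules.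

The step has a reaction energy that comes to -30.3 kcal/mol in electronic energy between the separate, relaxed molecules of the two sides at ωB97M-V/def2-TZVP//B3LYP-D3(BJ)/def2-SVP in the gas phase. The blind forecast of -30.0 kcal/mol for the reaction energy in electronic energy between the separate, relaxed molecules of the two sides at ωB97M-V/def2-TZVP//B3LYP-D3(BJ)/def2-SVP in the gas phase came out 0.3 kcal/mol too high, which counts as a hit. The path shows a reaction energy that comes to -23.2 kcal/mol in electronic energy between the minima at the two ends of the path at ωB97M-V/def2-TZVP//B3LYP-D3(BJ)/def2-SVP in the gas phase. It also shows a reaction energy that comes to -20.3 kcal/mol in electronic energy between the minima at the two ends of the path at B3LYP-D3(BJ)/def2-SVP in the gas phase.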